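Start with the groups on and next to the reacting atoms, and read them off this drawing: `O=[C:5]1[C@@H:7]2C[C@@H](c3ccc(Br)cc3)[C@@H:1]([CH:9]=[CH:8]2)[O:3]1>>O=[C:5]=[O:3].Brc1ccc([C@@H]2C[CH:7]=[CH:8][CH:9]=[CH:1]2)cc1`. The step drawn here, read from left to right, is a retro-Diels-Alder loss of carbon dioxide from the bicyclic adduct of a 2-pyrone and an alkene.

What stands on the left? One molecule, `O=[C:5]1[O:3][C@@H:1]2[CH:9]=[CH:8][C@H:7]1C[C@H]2c1ccc(Br)cc1`, a bicyclic lactone. Its two bridgehead carbons, C1 and C7, each carry one hydrogen, and three bridges of two atoms run between them. What does C1 hold? It holds the ring oxygen O3, the alkene carbon C9, and a ring carbon bearing a para-bromophenyl group and one hydrogen. And C7? It holds the carbonyl carbon C5, the alkene carbon C8, and a methylene group, which is bonded to that aryl-bearing carbon. C5 carries a doubly bonded oxygen and is joined to O3, and this makes up the ester bridge.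

What stands on the right? Two molecules. One is carbon dioxide, `O=[C:5]=[O:3]`, which holds C5 and O3. The other is `Brc1ccc([C@H]2C=CC=CC2)cc1`, a cyclohexadiene with six carbons in its ring and the para-bromophenyl group on one of them.

Which bonds are gone? Two bonds break: C7-C5 and C1-O3. Which bonds are new? No pair of atoms that stands apart on the left is joined on the right; the new bonds are the second bonds between atoms already joined. C7-C8 rises to a double bond, and C9-C1 rises to a double bond, while C8-C9 drops to a single bond. O3-C5 rises to a double bond, which gives C5 a double bond to each of its oxygens.

The energies are electronic, in the gas phase; each reaction energy is taken between the separate, relaxed molecules of the two sides; the geometries come from B3LYP-D3(BJ)/def2-SVP and stay the same at both levels. At B3LYP/def2-SVP this step's reaction energy is -8.9 kcal/mol; at B3LYP-D3(BJ)/def2-SVP it is -3.4 kcal/mol, a shift of +5.5 kcal/mol. Within the class, over 384 counted steps, shifts run from +5.5 kcal/mol to +7.2 kcal/mol in eight cases of ten, with a median of +6.2 kcal/mol; this step is among those counted and lies at the lower end of that span. For a further step of this class, its reaction energy at B3LYP/def2-SVP plus 6.2 kcal/mol stands for the one at B3LYP-D3(BJ)/def2-SVP, allowing 1.0 kcal/mol (how far the span above reaches from its median); the margin tells how well the one level can stand in for the other in this class, not how accurate either is. On this step: -8.9 kcal/mol plus 6.2 kcal/mol gives -2.7 kcal/mol, where B3LYP-D3(BJ)/def2-SVP gives -3.4 kcal/mol, a gap of 0.7 kcal/mol, inside the margin.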